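`CC(C)(C)C[CH2:9][C:7](=O)[CH:6]=[N+:2]=[N-:5]`

The bonds to be made and broken are C9-C6, C9-C7 and C6-N2: what becomes of each of them in `CC(C)(C)C[CH2:9][C:7](=O)[CH:6]=[N+:2]=[N-:5]>>CC(C)(C)C[CH2:9][CH:6]=[C:7]=O.[N:2]#[N:5]`? As drawn, from left to right, this step is a Wolff rearrangement. The left side is one molecule, a diazo ketone. Its carbonyl carbon C7 stands between C9, a methylene carbon in a chain capped by a tert-butyl group, and C6, the diazo carbon, which carries one hydrogen. The diazo unit runs from C6 through N2 to N5, with a formal positive charge on N2 and a formal negative charge on N5. The right side is two molecules: a ketene and dinitrogen, the latter made of N2 and N5 alone, with no formal charge on either atom. C9-C6 forms, and this new bond joins the methylene carbon to the diazo carbon of the left side. C9-C7 breaks, so the carbonyl carbon is parted from the chain. C6-N2 breaks, so N2 and N5 stand apart as a molecule of their own. C7-C6 rises to a double bond, which gives the ketene its unit of C6, C7 and oxygen joined by two double bonds, with C7 bearing no carbon substituent beyond C6. N2-N5, drawn double on the left, is drawn triple on the right. The two reaction energies told here are taken between the separate, relaxed molecules of the two sides, as the product side's energy less the reactant side's; energies, geometries and harmonic frequencies alike come from B3LYP-D3(BJ)/def2-SVP, gas phase; the class is one in which one molecule becomes two. A correction of -2.6 kcal/mol leads from this step's reaction energy of -21.2 kcal/mol in electronic energy to -23.8 kcal/mol with zero-point energy. The correction is a change in zero-point energy, the energy that every vibration keeps even at absolute zero: two molecules made from one have fewer vibrations together than the one had. Leaving the class aside and counting all 8,144 computed steps in which one molecule becomes two, none larger than 24 non-hydrogen atoms, -3.8 kcal/mol is the median correction, and from -5.0 kcal/mol to -2.4 kcal/mol lie four in five; so a step of no known class is estimated by its electronic reaction energy less 3.8 kcal/mol, with 1.4 kcal/mol as the margin. In this class by itself 110 steps are counted: a median correction of -2.9 kcal/mol, with four in five from -3.0 kcal/mol to -2.7 kcal/mol; this step lies over that range. The class's rule gives a further step's reaction energy with zero-point energy as its electronic reaction energy less 2.9 kcal/mol, give or take 0.2 kcal/mol, that range's farthest reach from its median; the two margins come from how far the corrections scatter; the error of the level itself is in neither. For this step the count of molecules alone leads to -25.0 kcal/mol, the calculation to -23.8 kcal/mol: a gap of 1.2 kcal/mol, inside the count's margin of 1.4 kcal/mol. The class's rule on this step: -21.2 kcal/mol less 2.9 kcal/mol gives -24.1 kcal/mol, 0.3 kcal/mol from the computed -23.8 kcal/mol, outside the class's margin of 0.2 kcal/mol; here the class's rule comes nearer. This step's electronic reaction energy is better taken from ωB97M-V/def2-TZVP, which on the same geometries gives -32.3 kcal/mol.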